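I start with the ring of atoms in which the bonds change, and for that I need the drawing: `[CH2:8]=[N+:9]=[N-:6].C[Si](C)(C)C[C:2]#[CH:4]>>C[Si](C)(C)C[C:2]1=[CH:4][N:6]=[N:9][CH2:8]1`. At the saddle point the reacting atoms form a ring of five atoms: C8, N9, N6, C4 and C2. As drawn, from left to right, this step is a 1,3-dipolar cycloaddition of a diazo compound to an alkyne.

I walk round that ring. C8 is the methylene end of the diazo unit, N9 is its middle atom and N6 is its terminal nitrogen. C2 and C4 are the two alkyne carbons. C2 carries the methylene group with the silicon on it. C4 carries the hydrogen. Two bonds form: C8-C2 and N6-C4. C8-N9 drops to a single bond. C2-C4 is drawn triple on the left and double on the right. The product is a ring of five atoms.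

Now the energies. The saddle point and the minima on both sides were optimised at B3LYP-D3(BJ)/def2-SVP in the gas phase. Every other level here is a single point on those geometries. I have three questions. How high is the barrier at the geometry's own level? What does each other level give on the same structures? How far does each number sit from the first one?

The level is B3LYP-D3(BJ)/def2-SVP in the gas phase and the energies are given in electronic energy, unless something else is named; a barrier is counted from the separated molecules. The calculation finds a 15.4 kcal/mol barrier at B3LYP-D3(BJ)/def2-SVP in the gas phase, in electronic energy, above the separated molecules. I change one thing in the level's name and take the dispersion term out. That leaves a 21.7 kcal/mol barrier at B3LYP/def2-SVP//B3LYP-D3(BJ)/def2-SVP in the gas phase, in electronic energy, above the separated molecules. Now I change the name of the method and the basis set. Here I get a 16.3 kcal/mol barrier at PBE0-D3(BJ)/def2-TZVP//B3LYP-D3(BJ)/def2-SVP in the gas phase, in electronic energy, above the separated molecules. One more name remains, with the same basis set. It comes out as a 20.7 kcal/mol barrier at ωB97X-D/def2-TZVP//B3LYP-D3(BJ)/def2-SVP in the gas phase, in electronic energy, above the separated molecules.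

What about the whole step, from the separate molecules to the ring? The geometry's own level has a -54.0 kcal/mol reaction energy at B3LYP-D3(BJ)/def2-SVP in the gas phase, in electronic energy, between the separate, relaxed molecules of the two sides. The name with the dispersion term taken out comes with a -48.0 kcal/mol reaction energy at B3LYP/def2-SVP//B3LYP-D3(BJ)/def2-SVP in the gas phase, in electronic energy, between the separate, relaxed molecules of the two sides. Next stands a -59.7 kcal/mol reaction energy at PBE0-D3(BJ)/def2-TZVP//B3LYP-D3(BJ)/def2-SVP in the gas phase, in electronic energy, between the separate, relaxed molecules of the two sides. The last name has a -55.1 kcal/mol reaction energy at ωB97X-D/def2-TZVP//B3LYP-D3(BJ)/def2-SVP in the gas phase, in electronic energy, between the separate, relaxed molecules of the two sides.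

Now my third question, in the same order. The dispersion term comes up for its own line. At B3LYP-D3(BJ)/def2-SVP, in electronic energy, the D3(BJ) dispersion term lowers the barrier, counted from the separated molecules, by 6.3 kcal/mol. I move on to the next name. From B3LYP-D3(BJ)/def2-SVP to PBE0-D3(BJ)/def2-TZVP//B3LYP-D3(BJ)/def2-SVP the barrier, counted from the separated molecules, moves by 0.9 kcal/mol, which counts as about the same; both barriers are in electronic energy in the gas phase. One name is left. From B3LYP-D3(BJ)/def2-SVP to ωB97X-D/def2-TZVP//B3LYP-D3(BJ)/def2-SVP the barrier, counted from the separated molecules, rises by 5.3 kcal/mol; both barriers are in electronic energy in the gas phase.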